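Take two drawings, `O[CH-:10][NH+:7]=[CH2:8].C[CH2:13]C>>C[CH:13](C)[CH:10](O)[NH:7][CH3:8]` and `O[CH:4]=[O:5].N/[CH:3]=[CH:2]\N>>N[C@H:3]1[C@@H:4](O)[O:5][C@H:2]1N`: the first reaction and the second reaction, in that order.

When a hydroxy-bearing chain with two formal charges takes up propane, and formic acid closes a four-membered ring with a diaminoethene, how far apart do the two barriers stand in free energy, and which of them is the higher?

Begin with the left side of the first reaction. The partner with the formal charges is `O[CH-:10][NH+:7]=[CH2:8]`, a chain of three atoms, C10, N7 and C8. C10 carries a hydrogen, a hydroxy group and a formal negative charge. N7 carries a hydrogen and a formal positive charge. C8 is a methylene end, tied to N7 by a double bond.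

Propane is `C[CH2:13]C`, a saturated chain of three carbons with C13 in the middle. C13 bears two hydrogens, and H13 is one of them. The two end carbons are methyl groups. Its bonds are carbon-carbon and carbon-hydrogen bonds throughout.

Now the changes in this drawing. C13-H13 breaks. H13 goes over to the methylene end: C8-H13 forms, and C8 becomes a methyl group. C10-C13 forms, which joins the central carbon of propane to the carbon that bears the hydroxy group. C8-N7 drops to a single bond.

The product is `C[CH:13](C)[CH:10](O)[NH:7][CH3:8]`, a neutral amine. N7 holds the methyl group built on C8, keeps its hydrogen and stays bonded to C10. C10 bears the hydroxy group, one hydrogen and a branched three-carbon group with C13 at the branch point. Both formal charges are gone, and the carbon-nitrogen double bond has gone with them.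

Turn to the second reaction, which starts from formic acid and an ethene with amino groups. Formic acid is `O[CH:4]=[O:5]`: C4 bears a hydrogen, a hydroxy group and a double bond to O5. The ethene is `N/[CH:3]=[CH:2]\N`, with one amino group on C2 and one on C3, and a double bond between those two carbons. The hydrogens of this drawing sit on C2, C3 and C4, on the amino nitrogens and on the hydroxy oxygen, and each stays where it is.

The changes here run differently. C3-C4 forms. C2-O5 forms. C2-C3 drops to a single bond, and C4-O5 drops to a single bond. Each of C2, C3, C4 and O5 keeps its old neighbours and gains one new one.

The product is `N[C@H:3]1[C@@H:4](O)[O:5][C@H:2]1N`. It holds a four-membered ring of three carbons and one oxygen, running C3, C4, O5, C2 round the ring. C2 and C3 each keep their amino group, and C4 keeps its hydroxy group and its hydrogen.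

Now the two drawings side by side. Each reaction forms two bonds, and in each a new carbon-carbon bond is one of them. At the saddle point the reacting atoms form a ring of five atoms in the first reaction and a ring of four atoms in the second reaction. Much else separates them. The first reaction starts from formal charges and a saturated chain, and it ends in an open-chain amine. The second reaction starts from an acid and an ethene with amino groups, and it ends in a ring that holds an oxygen.

Set beside each other, one or more of the bonds that form or break in the first reaction end at a hydrogen atom, in the second reaction none does; both start from two molecules and end as one; the two are paired because their electronic barriers lie within 5.0 kcal/mol, their heavy atoms within three, they share no molecule and are not of one class.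

All barriers here stand at ωB97M-V/def2-TZVP on geometries from B3LYP-D3(BJ)/def2-SVP in the gas phase; each barrier is counted from the separated molecules. A frequency calculation at B3LYP-D3(BJ)/def2-SVP gives the zero-point and thermal terms; the temperature is 298.15 K.

For the first reaction, in kcal/mol: 30.5 in electronic energy, 29.0 with zero-point energy, 28.7 as an enthalpy, 40.0 as a free energy (harmonic, 1 atm), 38.5 as a free energy (low modes after Grimme, 1 M).

The barrier of the second reaction, kind by kind, in kcal/mol: 31.3 (electronic energy), 33.2 (with zero-point energy), 31.7 (enthalpy), 46.1 (free energy, harmonic, 1 atm), 43.9 (free energy, low modes after Grimme, 1 M).

From 1 atm to 1 M both free-energy barriers fall by 1.9 kcal/mol at 298.15 K (RT ln 24.46): in each reaction two molecules become one saddle point. Apart from the standard state, the last step moves the first reaction's barrier by +0.4 and the second's by -0.3 kcal/mol: the low modes' treatment after Grimme.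

The two barriers, within 1.0 kcal/mol of each other in electronic energy, lie 5.4 kcal/mol apart in free energy (low modes after Grimme, 1 M), the second reaction's the higher.

Zero-point energy changes the first reaction's barrier less the second's by -3.4, the step to enthalpy by +1.2, the step to free energy by -3.1 and the last step by +0.7 kcal/mol: -4.6 kcal/mol in all, from -0.8 kcal/mol in electronic energy to -5.4 kcal/mol in free energy (low modes after Grimme, 1 M); a plus raises the first reaction's barrier against the second's.

No other step moves the gap as far as zero-point energy does; that step leads in 57 of every 100 pairs of this kind (a hydrogen at the changing bonds in one reaction alone; both from two molecules to one) chosen as this one is, computed alike, in which one step leads at all; zero-point energy and the step to enthalpy pull against each other.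

Zero-point energy shifts the first reaction's barrier by -1.5 and the second reaction's by +1.9 kcal/mol; the lower of the two steps is the first reaction's.

C13-H13 is the bond from the central carbon of propane to one of its hydrogens.

The drawings show thirteen bonds to hydrogen at the start of the first reaction and eight at the start of the second.

The first reaction has thirteen modes above 2,500 cm-1 in the two separate molecules and twelve at the saddle point; the second has eight and eight; in both the first count equals the number of bonds to hydrogen atoms; C13-H13, the one bond to hydrogen that breaks in the first reaction, stands beside one such mode that is missing at its saddle point; the second reaction has no bond to hydrogen that breaks and keeps every such mode.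

Of the two zero-point steps the modes above 2,500 cm-1 give -4.6 in the first reaction and -0.7 kcal/mol in the second, the lower in the first reaction; all other modes together give +3.1 in the first and +2.6 kcal/mol in the second.

As in 67 of 100 pairs of this kind, the reaction with a hydrogen among the atoms whose bonds form or break has the lower zero-point step; this share is counted over all pairs of the kind, and asks only which zero-point step is the lower.

Stretches of bonds to hydrogen make up the modes above 2,500 cm-1; the first reaction's saddle point has one such stretch fewer than the two separate molecules, that of the bond to hydrogen that breaks, and that stretch's zero-point energy comes off the barrier; all other modes together close again 0.5 kcal/mol of the gap of 3.9 kcal/mol that the modes above 2,500 cm-1 put between the two zero-point steps.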